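`C[CH:7]=[N+:5]=[N-:1].CCO[CH:4]=[C:3](C)C`

The reacting atoms form a ring of five: C7, N5, N1, C4 and C3. Take nothing about them on trust, and begin with the drawing itself: `C[CH:7]=[N+:5]=[N-:1].CCO[CH:4]=[C:3](C)C>>CCO[C@H:4]1[N:1]=[N:5][C@@H:7](C)[C:3]1(C)C`. As drawn, from left to right, this step is a 1,3-dipolar cycloaddition of a diazo compound to an alkene.

Read the left side with care. C7 carries a methyl group and one hydrogen and is joined to N5, and N5 is joined to the terminal N1. N5 bears the formal positive charge, N1 the formal negative one. In the other molecule, C4 carries the ethoxy group and one hydrogen, C3 carries two methyl groups, and a double bond joins C3 and C4.

Now the right side. The product as drawn holds a five-membered ring and carries no formal charges. Walk round that ring: C7 is bonded to N5, N5 to N1 by a double bond, N1 to C4, C4 to C3, and C3 back to C7. Two bonds form: C7-C3 and N1-C4. C3-C4 drops to a single bond. C7-N5 drops to a single bond as well.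

The drawing gives the two ends of the path and nothing between them. Every figure from here on is a computed one, and a sceptic asks for its terms. The level is B3LYP-D3(BJ)/def2-SVP in the gas phase, the energies are given in electronic energy and a barrier is counted from the complex of the two partners, unless something else is named. By bond order is meant the Wiberg bond order in the IAO basis.

Start with the two pairs of atoms that the drawing links. How far apart are C7 and C3, and N1 and C4, at a point near the start? 3% of the way along the stretch of the path in which the bonds change, the electronic energy at B3LYP-D3(BJ)/def2-SVP in the gas phase lies 12.6 kcal/mol above the complex of the two partners; C7-C3 measures 2.65 Å (bond order 0.06), N1-C4 measures 2.60 Å (0.05).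

How high does the energy stand at the top of the path? The calculation finds a barrier that comes to 22.4 kcal/mol in electronic energy above the complex of the two partners at B3LYP-D3(BJ)/def2-SVP in the gas phase. Beside it stands a barrier that comes to 24.7 kcal/mol in electronic energy above the complex of the two partners at ωB97M-V/def2-TZVP//B3LYP-D3(BJ)/def2-SVP in the gas phase.

A height says nothing of the place. Where on the stretch does the transition state lie? The transition state is reached at 35% of the stretch of the path in which the bonds change. And how far have the two forming bonds come at that point, counted by bond order? The two forming bonds have made 33% of their change in bond order at the transition state, on average: by that measure (under 40% early, over 60% late) it is early; where it lies on the way, in per cent of the stretch, is another measure. The path has a single stage.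

Return to C7-C3 and N1-C4. What do they measure at a point past the transition state, and what bond orders do they carry? 77% of the way along the stretch of the path in which the bonds change, the electronic energy at B3LYP-D3(BJ)/def2-SVP in the gas phase lies 1.3 kcal/mol below the complex of the two partners; C7-C3 measures 1.75 Å (bond order 0.86), N1-C4 measures 1.93 Å (0.70). The path goes on beyond the point at 77% of that stretch: the energy there is still 23.3 kcal/mol above the minimum at the product end of the path. The path carries a -24.6 kcal/mol reaction energy in electronic energy between the minima at the two ends of the path at B3LYP-D3(BJ)/def2-SVP in the gas phase. With the geometries unchanged, a better level, ωB97M-V/def2-TZVP, gives this step a reaction energy of -33.7 kcal/mol.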